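What barrier does the calculation give for the step `C[CH2:4][CH:7](C)[NH:9][CH2:5]N>>C[CH-:7]/[NH+:9]=[CH:5]\N.C[CH3:4]`, and where does that barrier stand in its class?

What is called its class here: steps of two public data sets, computed anew, whose bonds form, break and change in order between the same elements and in the same pattern as this one's.

C4-H5 has to be made, and C7-C4 and C5-H5 have to be broken: one bond forms and two break, and the hydrogen H5 passes from C5 to C4. The reactant `C[CH2:4][CH:7](C)[NH:9][CH2:5]N` is a saturated open-chain diamine, and its two nitrogen atoms are both bonded to one carbon, C5. C5 carries N9, an amino group and two hydrogens, of which H5 is one. N9 is a secondary amine nitrogen: it bears one hydrogen and links C5 to C7. C7 is a branched carbon that carries one hydrogen, a methyl group and C4. C4 is a methylene carbon with a methyl group of its own; the two are the ethyl group on C7. Nothing in the reactant is charged as drawn, and it holds no ring. At the saddle point the reacting atoms form a ring of five atoms: C4, H5, C5, N9 and C7.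

The products are two molecules. One is ethane, `C[CH3:4]`, in which C4 now bears the former H5 beside its methyl group and two hydrogens. The other is `C[CH-:7]/[NH+:9]=[CH:5]\N`, and it carries separated formal charges. In it C5-N9 rises to a double bond, and N9, still bearing its hydrogen, holds a formal positive charge. C5 keeps its amino group and one hydrogen. C7, with its methyl group and one hydrogen, holds a formal negative charge.

Both barriers are electronic energies in the gas phase, counted from the minimum at the reactant end of the path, on geometries from B3LYP-D3(BJ)/def2-SVP. Between B3LYP/def2-SVP and B3LYP-D3(BJ)/def2-SVP this step's barrier moves by -0.3 kcal/mol: from 75.2 kcal/mol to 74.9 kcal/mol. Over 79 steps of the class, computed alike, that change has a median of -0.2 kcal/mol; its middle eight tenths run from -0.6 kcal/mol to +0.7 kcal/mol: this step lies inside that span. A small median move, -0.2 kcal/mol: what counts on a next step of this class computed alike is the allowance, 0.9 kcal/mol around the barrier at B3LYP/def2-SVP with the median added: it held in eight of ten or more of these steps. This step's own sum, 75.0 kcal/mol, misses its barrier at B3LYP-D3(BJ)/def2-SVP by 0.1 kcal/mol: within the allowance; taken as it is, the barrier at B3LYP/def2-SVP misses that at B3LYP-D3(BJ)/def2-SVP by 0.3 kcal/mol; this step is one of the 79 steps counted. This step's barrier is better taken from ωB97M-V/def2-TZVP, which on the same geometries gives 83.1 kcal/mol.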